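How high is the barrier to this motion? I turn to the drawing.

`S1c2n[n:3][c:1]([n:5]2[N:7]=C(C1)Nc1cccc(c1Cl)Cl)-[c:4]1[c:6](cc(Cl)c(F)[cH:2]1)[Cl:8]`

I read the moving part off it. The bond C1-C4 joins a benzene ring, carrying fluorine and chlorine, to a triazole ring. That triazole shares an edge with a six-membered ring holding N7 and a sulfur. What happens here is the passage of two joined aromatic rings through a common plane. Of the four atoms beside the axis, C6 bears a chlorine, C2 bears a hydrogen, N5 belongs to a fused ring and N3 is bare. In the flat form N5 lines up with C2, and N3 with C6. I want numbers for this path. Geometries and energies are those of OrbMol v2 (a neural network potential).

The forecaster weighed the edges of the two rings. Cl8 counted as the one large neighbour and H2 as a small one, made somewhat acidic by the fluorine beside it, while N5 acted like a substituted position because it carried N7, and N3 offered only its lone pair. This flat form looked like the better of the two, with the chlorine beside the unhindered N3 and the small H2 beside the crowded edge. The forecaster judged the contact between the chlorine and N3 a mild clash with some added lone-pair repulsion, and thought that H2, pressing towards N7, might gain a weak attraction that offset part of the strain. Some conjugation between the rings and some splaying of the angles at C1 and C4 seemed likely to help as well. The start was therefore pictured as clearly twisted, with the chlorine out of the triazole plane, held there by N7 and the chlorine on opposite edges. Flattening was taken to cost a moderate amount, as the repulsion was only partly offset.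

Now the forecast gets its test, and I keep the origin of the numbers in mind. The potential aims to copy ωB97M-V/def2-TZVPD. I follow the geometry first. At the outset the twist of one ring against the other is about 70°, at the top 3°, at the finish about 55°. For the twist at the start the forecast stood at 53°, about 17° too narrow. The dihedral angle N5-C1-C4-C6 is 176° at the top. I check the axis and the angle beside it. At the outset C1-C4 is 1.47 Å, at the top 1.48 Å, at the finish 1.47 Å. The angle N5-C1-C4 goes from 122° through 126° at the top to 122°. Then I look at the atoms that must pass each other. Where N5 passes C2, N7···H2 closes to 2.12 Å at the top. On the edge where N3 faces C6, the closest contact at the top is N3···Cl8 at 2.90 Å.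

I come to the energy. Energies are gas-phase electronic energy, measured from the starting minimum, if nothing else is said. The calculation yields a 3.7 kcal/mol barrier in electronic energy. One starting conformer underlies the barrier. The guess for the barrier in electronic energy, 4.5 kcal/mol, lay 0.8 kcal/mol too high. With heat and entropy added, the same path carries a free energy barrier of 4.9 kcal/mol at 298 K (Grimme's treatment of low modes). I compare the two ends of the path. End minus start is 0.3 kcal/mol in electronic energy, too little to call one the lower. The free energy of the step at 298 K comes to 0.3 kcal/mol. One limit stays with me. A second flat form, N5 beside C6, was left out.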